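The reactant is `FC(F)(F)c1cccc([C@H:9]([CH:2]=[CH2:4])[S:5][C:1]#[N:3])c1`. Which groups sit on the reacting atoms? C9 carries a hydrogen and three further groups: an aryl ring, a vinyl group and a sulfur atom. The aryl ring bears a trifluoromethyl group in the meta position. In the vinyl group, C2 is joined to C9, and C4 is the terminal methylene end of the double bond. S5 is bonded to C9 on one side and to C1 on the other, and C1 ends in a triple bond to N3: a cyano group on sulfur. Two arms thus leave C9, one running through S5 and C1 to N3, the other through C2 to C4.

What can happen to these atoms? The reaction as drawn is `FC(F)(F)c1cccc([C@H:9]([CH:2]=[CH2:4])[S:5][C:1]#[N:3])c1>>FC(F)(F)c1cccc(/[CH:9]=[CH:2]/[CH2:4][N:3]=[C:1]=[S:5])c1`. N3-C4 forms and S5-C9 breaks in the same step. C9-C2 rises to a double bond, C2-C4 drops to a single bond, C1-N3 drops to a double bond, and C1-S5 rises to a double bond. Sulfur ends up bonded to C1 alone, and nitrogen is bonded to the methylene carbon C4. At the transition state the reacting atoms form a ring of six atoms.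

Where, then, is the fork? Both paths start from the same structure and change the same bonds. They go by the geometry of the new double bond C9-C2. The aryl ring on C9 and the methylene C4 on C2 can stand across that bond, as in the E-alkene `FC(F)(F)c1cccc(/C=C/CN=C=S)c1`. They can also stand on one side of it, as in the Z-alkene `FC(F)(F)c1cccc(/C=C\CN=C=S)c1`.

What should the structures alone lead one to expect? The forecaster reasoned that the aryl group on C9 would set the geometry of the new alkene. The forecaster pictured that group as pseudo-equatorial on the E-alkene path; it reasoned that the group would be pseudo-axial on the Z-alkene path. The forecaster argued that a pseudo-axial aryl group would press on the sulfur-carbon-nitrogen unit and on the methylene C4. The forecaster assumed that the trifluoromethyl group would act equally on both paths. The forecaster expected that the E-alkene path would have the lower barrier. The forecaster guessed a definite figure for the gap between the two barriers.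

What follows is electronic energy at ωB97M-V/def2-TZVP on geometries from B3LYP-D3(BJ)/def2-SVP in the gas phase, with each barrier counted from the reactant at its lowest located minimum, wherever nothing else is named. On the order of the two barriers, the blind forecast that the E-alkene path would have the lower barrier holds: the barrier in electronic energy above the reactant at its lowest located minimum at ωB97M-V/def2-TZVP//B3LYP-D3(BJ)/def2-SVP in the gas phase on the E-alkene path, 22.7 kcal/mol, is lower than that on the Z-alkene path, 26.0 kcal/mol. The blind forecast of 3.0 kcal/mol for the gap by which the E-alkene path would lie below the other, both barriers taken in electronic energy above the reactant at its lowest located minimum at ωB97M-V/def2-TZVP//B3LYP-D3(BJ)/def2-SVP in the gas phase, came out 0.3 kcal/mol too small, which counts as a hit. In the calculation, the barrier in electronic energy above the reactant at its lowest located minimum at ωB97M-V/def2-TZVP//B3LYP-D3(BJ)/def2-SVP in the gas phase of the E-alkene path lies 3.3 kcal/mol below that of the Z-alkene path, and the E-alkene path is favoured over the Z-alkene path, of the paths computed.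

What do the two transition states look like in their bonds? The question turns on N3-C4, the bond that forms, and S5-C9, the bond that breaks. Bond orders are Wiberg bond orders in the IAO basis and charges are IAO charges, at B3LYP-D3(BJ)/def2-SVP. The transition state is central in both paths. At the E-alkene transition state, S5-C9 is further along than N3-C4, and at the Z-alkene transition state, S5-C9 is further along than N3-C4. Put next to each other, the two paths are about the same in the N3-C4 distance, the S5-C9 distance, the charge on N3, the charge on S5, the charge on C9 and the charge on C4, all at the transition state.

Where does each path end? Each one ends at its own alkene, the E-alkene or the Z-alkene. The reaction energy in electronic energy between the reactant and the product, each at its lowest located minimum at ωB97M-V/def2-TZVP//B3LYP-D3(BJ)/def2-SVP in the gas phase on the Z-alkene path, -5.5 kcal/mol, is higher than that on the E-alkene path, -8.1 kcal/mol. A second pair of barriers stands beside these: the barrier in electronic energy above the reactant at its lowest located minimum at B3LYP-D3(BJ)/def2-SVP in the gas phase on the E-alkene path, 12.5 kcal/mol, is lower than that on the Z-alkene path, 15.5 kcal/mol.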